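`CS[C:7]1=[CH:2][C@@H:10]2[O:8][C:5](=O)[C@@:4]1(Cl)[CH:1]=[CH:3]2>>O=[C:5]=[O:8].CS[c:7]1[c:4](Cl)[cH:1][cH:3][cH:10][cH:2]1`

`CS[C:7]1=[CH:2][C@@H:10]2[O:8][C:5](=O)[C@@:4]1(F)[CH:1]=[CH:3]2>>O=[C:5]=[O:8].CS[c:7]1[c:4](F)[cH:1][cH:3][cH:10][cH:2]1`

The two reactions shown share their class: either one, taken from left to right as drawn, is a retro-Diels-Alder loss of carbon dioxide from the bicyclic adduct of a 2-pyrone and an alkyne.

The two structures differ in one group, the halogen on C4: chlorine in the chloro member, fluorine in the fluoro member. The left-hand side of each reaction holds one bicyclic molecule. Its bridgeheads C4 and C10 are linked by three bridges: C7 and C2, joined by a double bond, with the methylthio group on C7; C1 and C3, also joined by a double bond; and the ester unit of C5 and O8, with the carbonyl oxygen on C5. The right-hand side holds two molecules: carbon dioxide, built from C5, O8 and the carbonyl oxygen, and a benzene ring of C7, C4, C1, C3, C10 and C2. In both reactions two bonds break, C4-C5 and C10-O8. O8-C5 rises to a double bond. C4-C1, C4-C7, C3-C10 and C10-C2, single on the left-hand side, gain double-bond character as bonds of the benzene ring, and C1-C3 and C7-C2, double on the left-hand side, become bonds of that ring as well. The halogen stands on C4 on both sides, directly on an atom whose bonds change: C4 is one end of the lost bond C4-C5. The other lost bond, C10-O8, lies further off, at the other bridgehead.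

Only the medium changes; the reaction energies stay electronic and at B3LYP-D3(BJ)/def2-SVP; a reaction energy is, for both members, the difference between the separate, relaxed molecules of the two sides, left-hand side subtracted from right-hand side; two reaction energies within 1.0 kcal/mol of each other are too close to call; otherwise the more negative one is named as the lower; structures are not part of the comparison: reactants and products are the gas-phase ones in both media.

The chloro member has a reaction energy of -49.8 kcal/mol in the gas phase, the fluoro member one of -48.8 kcal/mol, 1.0 kcal/mol from each other: no lower member is named.

In a conductor-like polarizable continuum model of toluene, -48.2 kcal/mol is computed as the reaction energy of the chloro member, -47.1 kcal/mol as that of the fluoro member, so that the chloro member lies 1.1 kcal/mol lower.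

The fluoro member's reaction energy less the chloro member's equals the energy of an exchange on paper, in which the fluoro member's reaction runs forwards and the chloro member's backwards.

Putting the conductor-like model of toluene in place of the gas phase shifts the chloro member's reaction energy by +1.6 kcal/mol and the fluoro member's by +1.7 kcal/mol: the difference goes from +1.0 kcal/mol to +1.1 kcal/mol, a change of 0.1 kcal/mol.

For this class the count runs over 326 pairs, which draw on 245 reactions: a reaction energy shifts by 1.6 kcal/mol in the median, a difference by 0.1 kcal/mol (sizes only); eight in ten differences change by 0.3 kcal/mol at most; for the 247 pairs that can be ranked in the gas phase, the ranking in the conductor-like model of toluene is the same in 239, reversed in none and too close to call in 8; the pairs counted for the class include this pair.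

Looking ahead to the next pair of this class, no correction is applied: the difference in the gas phase is taken over in the conductor-like model of toluene, and eight times out of ten that misses by 0.3 kcal/mol or less; the ranking is kept in 239 of 247 ranked pairs; a difference changes by 0.1 kcal/mol in the median, a reaction energy on its own shifts by 1.6 kcal/mol: at least twice as much; agreement between the two settings is counted; the accuracy of the continuum model is a separate matter.

Carried over unchanged, this pair's difference would be off by 0.1 kcal/mol, within the 0.3 kcal/mol allowed; in the gas phase no lower member can be named, while in the conductor-like model of toluene the chloro member lies lower.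

How often such an estimate holds was counted on some computed cases of the class; for further cases it may hold less often.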